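`O=[C:1]1[CH:8]=[C:9](c2ccccc2)[C@H:4]1c1ccncc1`

Four bonds between labelled atoms are at stake, C1-C4, C1-C8, C9-C4 and C8-C9, in the reaction `O=[C:1]1[CH:8]=[C:9](c2ccccc2)[C@H:4]1c1ccncc1>>O=[C:1]=[CH:8]/[C:9](c1ccccc1)=[CH:4]/c1ccncc1`. The step drawn here, read from left to right, is an electrocyclic ring opening of a cyclobutenone to a vinylketene. The reactant `O=[C:1]1[CH:8]=[C:9](c2ccccc2)[C@H:4]1c1ccncc1` holds one four-membered ring of carbon atoms, which carries a ketone carbonyl group and one carbon-carbon double bond. In the labelled drawing, C1 is the carbonyl carbon, bonded to the oxygen, to C8 and to C4. C8 bears one hydrogen and is double-bonded to C9. C9 bears a phenyl group. C4 bears one hydrogen and a pyridine ring, attached through the ring carbon opposite the nitrogen, and it is the one stereocentre of the molecule. C1-C4 breaks, and no bond forms between atoms that were unbonded in the reactant. C1-C8 rises to a double bond, C9-C4 rises to a double bond, and C8-C9 drops to a single bond. The four-membered ring is gone in the product `O=[C:1]=[CH:8]/[C:9](=[CH:4]/c1ccncc1)c1ccccc1`, an open chain carrying the phenyl group and the pyridine ring. C1 is now the central carbon of a ketene, with double bonds to the oxygen and to C8. C4 now bears its hydrogen and the pyridine ring on a double bond to C9, and its stereocentre is gone. The new double bond is drawn with C8 and the pyridine ring trans to each other. Barriers from the minimum at the reactant end of the path, in electronic energy, in the gas phase, on geometries optimised at B3LYP-D3(BJ)/def2-SVP. At M06-2X/def2-TZVP this step's barrier is 22.9 kcal/mol, at ωB97M-V/def2-TZVP 24.2 kcal/mol: a move by +1.3 kcal/mol. Over 95 steps of the class, computed alike, that change has a median of +1.0 kcal/mol; its middle eight tenths run from +0.6 kcal/mol to +1.5 kcal/mol: this step lies inside that span. For a next step of this class computed alike: add the class's median to the barrier at M06-2X/def2-TZVP and allow for 0.5 kcal/mol: in eight of ten or more of these steps the sum lay that near the barrier at ωB97M-V/def2-TZVP. For this step too the sum came within the allowance: 23.9 kcal/mol, 0.3 kcal/mol from its barrier at ωB97M-V/def2-TZVP; with nothing added the two barriers lie 1.3 kcal/mol apart; this step is itself among the 95 steps counted.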